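`[H]/[N:7]=[CH:2]/C.C/[CH:5]=[C:3](\C)[NH2:4]`

The forecaster thought first of a group transfer around a closed loop. The forecaster pictured H4 passing across that loop while the new bond from C5 to N7 closes. What the drawn structures say can be read off directly. The two reactants are `C/[CH:5]=[C:3](\C)[NH2:4]` and `[H]/[N:7]=[CH:2]/C`, and they join to a single product, `[H]/[N:4]=[C:3](\C)[CH:5](C)[NH:7][CH2:2]C`. Two bonds form: H4-C2 forms, and C5-N7 forms. One bond breaks: N4-H4 breaks. C3-N4 rises to a double bond. C3-C5 drops to a single bond, and C2-N7 drops to a single bond. The atoms involved are H4, N4, C3, C5, N7 and C2, so the reacting atoms form a ring of six at the transition state. For the names used below, partner A is `C/[CH:5]=[C:3](\C)[NH2:4]`, which bears C3, N4, C5 and H4, and partner B is `[H]/[N:7]=[CH:2]/C`, which bears C2 and N7.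

On the barrier, the forecaster reasoned that the lone pair on N4 should make C5 a strong donor site. The forecaster thought that the second molecule would accept at C2 and take the new bond at N7. This polar pairing was expected to bring the barrier below that of an all-carbon relative of the reaction. The forecaster argued that moving a hydrogen from nitrogen to carbon should still cost something, since it judged the bond to nitrogen strong and the receiving carbon a weak electrophile. The methyl groups on C3, C5 and C2 were expected to hinder the approach of the two molecules.

On the geometry, the forecaster expected C5-N7 to be partly made at the saddle point. It reasoned that N4-H4 would be stretched, with H4 expected roughly midway between its two heavy neighbours. The forecaster concluded that both events would be partly developed, so that the transition state should lie centrally on the path.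

The geometry of the optimised saddle point comes before any energy. In it the new bond between the heavy atoms appears as C5-N7 at 1.97 Å at the transition state, and the forecast of 2.05 Å for C5-N7 was 0.08 Å too long, which counts as a hit. The bond that releases the hydrogen stands as N4-H4 at 1.25 Å. The forecast of 1.25 Å for N4-H4 was exactly right, which counts as a hit. The receiving side of the transfer has H4-C2 at 1.41 Å.

How far the electrons have moved is a question for bond orders, and by bond order is meant the Wiberg bond order in the IAO basis, by charge the IAO charge. For the bond between C5 and N7, C5-N7 has covered 52% of the way to its product bond order at the transition state. On the hydrogen's departing side, N4-H4 has covered 45% of the way to its product bond order, and on its arriving side H4-C2 has covered 43% of the way to its product bond order. Over these changes, the three forming and breaking bonds have made 47% of their change in bond order on average. As to the place of the saddle point on the path, the blind forecast that the transition state would be central holds: this is a central transition state.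

The energies remain, and a convention is needed: what follows is electronic energy at B3LYP-D3(BJ)/def2-SVP in the gas phase wherever nothing else is named, with each barrier counted from the complex of the two partners. The step as a whole shows a reaction energy in electronic energy between the minima at the two ends of the path at B3LYP-D3(BJ)/def2-SVP in the gas phase that comes to -12.1 kcal/mol. The calculation finds a barrier of 37.9 kcal/mol in electronic energy above the complex of the two partners at B3LYP-D3(BJ)/def2-SVP in the gas phase. Against this value, the blind forecast of 25.0 kcal/mol for the barrier in electronic energy above the complex of the two partners at B3LYP-D3(BJ)/def2-SVP in the gas phase was 12.9 kcal/mol too low. B3LYP-D3(BJ)/def2-SVP puts this step's barrier too low: on the same geometries ωB97M-V/def2-TZVP gives 45.1 kcal/mol.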